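`C[n:1]1[n:3][n:4][c:8](-c2ccc(-c3ccoc3)o2)[n:9]1`

A methyl group sits on N1 and a furan ring on C8 in the reaction `C[n:1]1[n:3][n:4][c:8](-c2ccc(-c3ccoc3)o2)[n:9]1>>C[N-:1][N+:9]#[C:8]c1ccc(-c2ccoc2)o1.[N:3]#[N:4]`. The step drawn here, read from left to right, is a loss of dinitrogen from a 2-substituted tetrazole to a nitrile imine.

What is the reactant? Its five-membered ring runs N1, N3, N4, C8, N9 and back to N1: four nitrogens and one carbon. N1 carries the methyl group and has N3 and N9 as ring neighbours. C8, the ring's one carbon, has N4 and N9 as neighbours, and its substituent is joined through the furan carbon next to oxygen. That furan carries a second furan on its other carbon next to oxygen, linked through a carbon one atom away from the second ring's oxygen.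

Which bonds break? C8-N4 breaks and N1-N3 breaks, two bonds, both in the ring. The ring opens at these two places, and N3 leaves with N4.

What do the two products look like? N3 and N4 make up dinitrogen, with N3-N4 drawn as a triple bond. The other product is an open chain: the methyl group on N1, then N9, then C8, then the furan ring. N1 bears a negative formal charge and N9 a positive one, and C8-N9 is drawn as a triple bond. C8 has two neighbours in this chain, N9 and the furan carbon.

The zero of every barrier is the reactant at its lowest located minimum; all barriers rest on electronic energies from B3LYP-D3(BJ)/def2-SVP; the structures are the gas-phase ones throughout, and a solvent model is laid on them in single-point calculations.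

From a conductor-like polarizable continuum model of acetonitrile to the SMD (solvation model based on density) continuum model of acetonitrile this step's barrier goes from 46.8 kcal/mol to 47.8 kcal/mol; that makes a shift of +1.0 kcal/mol.

In the class as counted, 274 steps, the median of the shifts is +1.1 kcal/mol, and +0.7 kcal/mol to +1.3 kcal/mol is the span of eight in ten; this step belongs to those counted and lies within that span.

For a further step that belongs to this class, its barrier in the conductor-like model of acetonitrile plus 1.1 kcal/mol stands for the one in the SMD model of acetonitrile, plus or minus 0.4 kcal/mol (so far does the span reach from its median); the margin is on the shift alone, not on how true either model is.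

Carried out on this step, the rule gives 46.8 kcal/mol plus 1.1 kcal/mol, that is 47.9 kcal/mol, while the SMD model of acetonitrile gives 47.8 kcal/mol; the gap, 0.1 kcal/mol, lies inside the margin; with nothing added the gap would be 1.0 kcal/mol.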